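I start with what is drawn, and I take the E-alkene case: `C[CH2:3][C@@H:8](C#N)[O:4][CH:2]=[O:1]>>C/[CH:3]=[CH:8]/C#N.[O:4]=[CH:2][OH:1]`. The reactant is `C[CH2:3][C@@H:8](C#N)[O:4][CH:2]=[O:1]`. C8 carries the cyano group, one hydrogen and the oxygen O4. O4 belongs to a formate group: it is bonded to C2, and C2 carries the double-bonded oxygen O1. Next door to C8 stands C3. C3 carries the methyl group and two hydrogens, and one of those hydrogens is H3.

Now I ask which bonds have to change. H3-O1 forms. H3-C3 breaks. C8-O4 breaks. I check that against the products. C3-C8 gains double-bond character and gives the alkene `C/[CH:3]=[CH:8]/C#N`. O4-C2 rises to a double bond. C2-O1 drops to a single bond. The former H3 now sits on O1, and the other product is `O=CO`. At the transition state the reacting atoms form a ring of six atoms. I hold on to that ring.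

Next, the fork. The second path is drawn from `C[CH2:3][C@H:8](C#N)[O:4][CH:2]=[O:1]`, with the other configuration at C8. The two drawn reactants are mirror images, and either enantiomer can take either path. The second path's alkene is `C/C=C\C#N`. The bonds that form and break are the same on both paths. The fork lies in the name: the E-alkene path and the Z-alkene path. I read the difference off the two alkenes. In `C/C=C/C#N` the methyl group and the cyano group stand on opposite sides of the double bond. In `C/C=C\C#N` they stand on one side.

What could one expect from the structures alone? The forecaster reasoned that the two transition states would differ only in how the methyl group and the cyano group relate across the forming double bond. The forecaster thought that a cis pair across a forming alkene would ordinarily cost energy. It reasoned that the cyano group would be a slim linear rod that would ask for very little room beside a cis methyl group. The forecaster expected that the cyano group would conjugate equally on both paths. It also expected equal help from the cyano group to the breaking carbon-oxygen bond. The forecaster judged that the two barriers would be essentially the same.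

Now the barriers. The setting, unless another is named: electronic energy, ωB97M-V/def2-TZVP//B3LYP-D3(BJ)/def2-SVP, the gas phase, with a barrier measured from the reactant at its lowest located minimum. The blind forecast that the two barriers would come out about the same holds: the barrier in electronic energy above the reactant at its lowest located minimum at ωB97M-V/def2-TZVP//B3LYP-D3(BJ)/def2-SVP in the gas phase on the E-alkene path, 54.4 kcal/mol, and that on the Z-alkene path, 54.4 kcal/mol, are about the same.

I set the two paths side by side once more and commit to the gap. The barrier in electronic energy above the reactant at its lowest located minimum at ωB97M-V/def2-TZVP//B3LYP-D3(BJ)/def2-SVP in the gas phase of the Z-alkene path and that of the E-alkene path lie 0.0 kcal/mol apart, which counts as about the same. For the verdict on the two paths, the E-alkene path and the Z-alkene path lie too close to name a winner.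

Next I look inside the two transition states. The bond orders are of Wiberg's kind, in the IAO basis, at B3LYP-D3(BJ)/def2-SVP. I ask about H3-O1, H3-C3 and C8-O4. For each one I want the distance and the share of its change in bond order. The two paths are about the same in the H3-O1 distance, the H3-C3 distance, the C8-O4 distance, the share of its change in bond order that H3-O1 has made, the share of its change in bond order that H3-C3 has made and the share of its change in bond order that C8-O4 has made, all at the transition state.

Where on the path do these saddle points stand? The transition state is central in both paths.

Now the products. The two alkenes differ only in the arrangement that I read off at the start, and the other product is common to both paths. The E-alkene path has a reaction energy of 11.0 kcal/mol in electronic energy between the separate, relaxed molecules of the two sides at ωB97M-V/def2-TZVP//B3LYP-D3(BJ)/def2-SVP in the gas phase on the E-alkene path. The Z-alkene path has a reaction energy of 10.5 kcal/mol in electronic energy between the separate, relaxed molecules of the two sides at ωB97M-V/def2-TZVP//B3LYP-D3(BJ)/def2-SVP in the gas phase on the Z-alkene path. The reaction energy in electronic energy between the separate, relaxed molecules of the two sides at ωB97M-V/def2-TZVP//B3LYP-D3(BJ)/def2-SVP in the gas phase on the E-alkene path, 11.0 kcal/mol, and that on the Z-alkene path, 10.5 kcal/mol, are about the same.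

One check remains. I can read the two barriers again at the level of the geometries. The E-alkene path has a barrier of 48.2 kcal/mol in electronic energy above the reactant at its lowest located minimum at B3LYP-D3(BJ)/def2-SVP in the gas phase on the E-alkene path. The Z-alkene path has a barrier of 48.0 kcal/mol in electronic energy above the reactant at its lowest located minimum at B3LYP-D3(BJ)/def2-SVP in the gas phase on the Z-alkene path. The barrier in electronic energy above the reactant at its lowest located minimum at B3LYP-D3(BJ)/def2-SVP in the gas phase on the E-alkene path, 48.2 kcal/mol, and that on the Z-alkene path, 48.0 kcal/mol, are about the same.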